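The question is which bonds change when the substrate meets the pyridone, what the transition state looks like, and how high the barrier is.

In the drawn reaction, `CC[N@@H+:5]([C@H](C)C(=O)Nc1nsc2ccccc12)[C@](C)(Oc1ccccc1)[O-:9].c1[nH:6][c:4](=[O:8])ccc1>>C(C)[N:5]([C@H](C)C(Nc1nsc2ccccc12)=O)[C@]([OH:9])(C)Oc1ccccc1.[n:6]1cccc[c:4]1[OH:8]`, N5 of the substrate carries H5, an ethyl group, a carbon bearing a methyl and an amide group, and the carbon that holds O9. That second carbon also bears a methyl group and a phenoxy group. N5 has the formal positive charge and O9 the formal negative charge. In the pyridone, N6 is bonded to H6 and C4, and C4 bears O8 as a carbonyl oxygen. Two bonds must form, O9-H6 and H5-O8, and two must break, N5-H5 and N6-H6. What happens here is a proton relay by way of 2-pyridone which converts a zwitterionic tetrahedral adduct into the neutral form.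

From these structures one would expect the alkoxide oxygen to be a strong base and the ammonium to be a strong acid. The forecaster reasoned that the separated charges should be poorly stabilised. Neutralising both should be strongly downhill, even after the cost of the tautomer change. The forecaster expected H6 to move to O9 ahead of the other proton. It inferred that O8 should then be eager to pull H5 from N5. The forecaster assumed that the energy maximum should come while H5 moves, with little reorganisation of heavy atoms. The forecaster concluded that the transition state should be somewhat early for H5. It expected N5-H5 to be stretched well beyond its normal length, and H5-O8 should be a little longer again.

Next comes the geometry of the saddle point. The computed structure has O9-H6 of length 1.16 Å and H5-O8 at 1.53 Å and N5-H5 at 1.09 Å and N6-H6 at 1.34 Å at the saddle point. The guess of 1.35 Å for H5-O8 is 0.18 Å shorter than the calculated value. On N5-H5, the guess of 1.20 Å for N5-H5 is 0.11 Å longer than the calculated value.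

How far have the bonds changed? The bond orders are Wiberg's, from GFN2-xTB. H6 has a bond order of 0.51 for O9-H6 in the transition structure beside a bond order of 0.36 for N6-H6. H5 has a bond order of 0.72 for N5-H5 beside a bond order of 0.17 for H5-O8. The guess that the energy maximum comes while H5 moves does not hold: H6 is in mid-transfer there, and H5 is still mostly bound to N5. The carbon-oxygen bond of the pyridone has a bond order of 1.39 for O8-C4.

The energy is the remaining part of the answer. Barriers count from the minimum at the start of the path, as gas-phase electronic energy, where nothing else is named; at the start of the path the molecules lie together as one complex. Both energies and geometries stem from the neural network potential OrbMol v2. The climb comes out as a 4.4 kcal/mol barrier. The blind guess of 3.0 kcal/mol for the barrier lies 1.4 kcal/mol under the calculated value. For the step as a whole, the computation yields a -3.6 kcal/mol reaction energy, between the two end minima, with the products together as one complex. The barrier is that of a single starting conformer. The potential was trained to match ωB97M-V/def2-TZVPD. A fit to DFT on related steps lowered the energy of the saddle point by three tenths of a kcal/mol.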